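How high is the barrier of the step `Cl[Si:9]Cl.C[SiH:8](C)C>>C[Si:8](C)(C)[SiH:9](Cl)Cl`, and where along the path does its transition state stand?

The forecaster pictured the empty orbital on Si9 taking up density from the Si8-H8 bond. It expected a complex to form from that first contact. The forecaster reasoned that the chlorine lone pairs should raise the barrier, and it expected their inductive pull to keep the barrier low. The forecaster expected the saddle point to come early, since the two new bonds should release a great deal of energy. The Si8-H8 bond would then be stretched only moderately, and Si9-Si8 would still be long.

Let us now take the step itself, and your two questions in turn.

As drawn, from left to right, this step is an insertion of a silylene into the Si-H bond of a hydrosilane.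

The silylene in this step bears a hetero atom on its silicon.

To keep the two molecules apart in what comes next: partner A is `Cl[Si:9]Cl`, which bears Si9, and partner B is `C[SiH:8](C)C`, which bears H8 and Si8. The drawings already tell us a good deal. Si8 bears three methyl groups and one hydrogen, and Si9 bears two chlorines and nothing else. Three bonds are at stake: Si9-Si8 forms, Si9-H8 forms and Si8-H8 breaks. In the product, Si9 carries the former H8 and both chlorines, while Si8 keeps its three methyl groups and is joined to Si9.

Begin with the frontier orbitals of the two partners. For the silylene the calculation places the HOMO of partner A at -7.5 eV at B3LYP-D3(BJ)/def2-SVP and the LUMO of partner A at -3.0 eV at B3LYP-D3(BJ)/def2-SVP. The hydrosilane has the HOMO of partner B at -8.3 eV at B3LYP-D3(BJ)/def2-SVP and the LUMO of partner B at 1.3 eV at B3LYP-D3(BJ)/def2-SVP. Pairing these across the two molecules, the gap from the HOMO of partner B to the LUMO of partner A at B3LYP-D3(BJ)/def2-SVP, 5.3 eV, is smaller than the gap from the HOMO of partner A to the LUMO of partner B at B3LYP-D3(BJ)/def2-SVP, 8.8 eV.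

Now follow the path. The path runs in one stage, through a saddle point with a single imaginary frequency of 364i cm-1. What stretches as the system crosses that saddle point? Si8-H8 makes up 82% of the stretching of the three forming and breaking bonds in the imaginary mode. Si9-H8 makes up 11% of the stretching of the three forming and breaking bonds in the imaginary mode, and Si9-Si8 makes up 7% of the stretching of the three forming and breaking bonds in the imaginary mode.

That brings us to your question on the height, and to the convention for the energies. Barriers are counted from the complex of the two partners; unless something else is named they are given in electronic energy, in the gas phase, at ωB97X-D/def2-TZVP//B3LYP-D3(BJ)/def2-SVP. The step as a whole comes with a reaction energy in electronic energy between the minima at the two ends of the path at ωB97X-D/def2-TZVP//B3LYP-D3(BJ)/def2-SVP in the gas phase that comes to -30.6 kcal/mol. What has to be paid on the way to the saddle point? The electronic distortion energy of partner B at B3LYP-D3(BJ)/def2-SVP in the gas phase, 30.4 kcal/mol, is larger than that of partner A, 0.8 kcal/mol. Against that cost stands an electronic interaction energy of -18.6 kcal/mol between the two distorted partners at the transition state at B3LYP-D3(BJ)/def2-SVP in the gas phase. One height to name is a barrier of 12.5 kcal/mol in electronic energy above the separated molecules at B3LYP-D3(BJ)/def2-SVP in the gas phase. Counted from the complex, the step needs a barrier of 17.9 kcal/mol in electronic energy above the complex of the two partners at ωB97X-D/def2-TZVP//B3LYP-D3(BJ)/def2-SVP in the gas phase. The blind forecast of 10.0 kcal/mol for the barrier in electronic energy above the complex of the two partners at ωB97X-D/def2-TZVP//B3LYP-D3(BJ)/def2-SVP in the gas phase was 7.9 kcal/mol too low.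

Your second question starts with the geometry. Partner B begins with an Si8-H8 distance of 1.55 Å at the reactant end of the path, and the optimised saddle point has an Si8-H8 distance of 1.82 Å at the transition state. The forecast of 1.62 Å for Si8-H8 was 0.20 Å too short. The new contact between the two silicon atoms comes in as an Si9-Si8 distance of 2.44 Å. The forecast of 2.60 Å for Si9-Si8 was 0.16 Å too long. The path ends with an Si9-Si8 distance of 2.34 Å at the product end of the path. The migrating hydrogen meets Si9 at an Si9-H8 distance of 1.65 Å at the transition state, and the path ends there with an Si9-H8 distance of 1.49 Å at the product end of the path. At the saddle point itself, Si9-H8 at the transition state, 1.65 Å, is shorter than Si8-H8, 1.82 Å.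

Lengths alone leave open how far each bond has come, so we need a measure of bonding too. By bond order is meant the Wiberg bond order in the IAO basis, by charge the IAO charge, at B3LYP-D3(BJ)/def2-SVP. Between the two molecules, partner B has given up 0.21 e of charge at the transition state, and partner A has taken up 0.21 e of charge at the transition state. The three bonds stand at an Si9-Si8 bond order of 0.58 at the transition state, an Si9-H8 bond order of 0.65 and an Si8-H8 bond order of 0.28. Measured against each bond's whole change, Si9-Si8 has made 60% of its change in bond order, and Si9-H8 has made 61% of its change in bond order. Si8-H8 has made 58% of its change in bond order. Si9-H8 and Si8-H8 are about equally far along at the transition state. On average the three forming and breaking bonds stand at 60% of their change in bond order at the transition state. The blind forecast that the transition state would be early does not hold: this is a central transition state.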